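How much does the barrier of this step differ between two kinds of calculation on one set of geometries, and what should I allow for on a next step of the same class?

Let us start with the groups at the reacting atoms as drawn: in `C[C:3](/[CH:2]=[C:4](/c1ccc([N+](=O)[O-])cc1)[CH:7]=[CH2:8])=[C:5]=O>>C[C:3]1=[CH:2][C:4](c2ccc([N+](=O)[O-])cc2)=[CH:7][CH2:8][C:5]1=O`, C3 carries a methyl group, C4 carries a phenyl ring with a nitro group para to C4, and C8 is a methylene end. As drawn, from left to right, this step is a six-electron ring closure of a dienylketene to a cyclohexa-2,4-dienone.

The reactant is an open chain of six carbons, and it helps to walk along it once. C5 is the central carbon of the ketene unit, doubly bonded to its oxygen on one side and to C3 on the other. C3 is singly bonded to C2, which bears one hydrogen. C2 is doubly bonded to C4. C4 is singly bonded to C7, which also bears one hydrogen, and C7 is doubly bonded to C8. The two ends of this chain are C5 and C8.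

One bond forms in this step and none breaks: the new bond is C5-C8, and it closes the ring. C5-C3 drops to a single bond, C2-C4 drops to a single bond, and C7-C8 drops to a single bond. C3-C2 rises to a double bond, and C4-C7 rises to a double bond.

New in the product is a six-membered carbon ring, in which C5 is a ring carbonyl carbon that keeps its oxygen and C8 is a ring methylene bonded to it.

Barriers from the minimum at the reactant end of the path, in electronic energy, in the gas phase, on geometries optimised at B3LYP-D3(BJ)/def2-SVP. Between B3LYP-D3(BJ)/def2-SVP and ωB97M-V/def2-TZVP this step's barrier moves by +3.7 kcal/mol: from 6.4 kcal/mol to 10.1 kcal/mol. Of its class 44 steps are computed alike: for them that move has a median of +3.8 kcal/mol, and eight of ten lie between +3.3 kcal/mol and +3.9 kcal/mol: this step lies inside that span. In eight of ten or more of these steps the class's median, added to the barrier at B3LYP-D3(BJ)/def2-SVP, gave the barrier at ωB97M-V/def2-TZVP to within 0.5 kcal/mol: on a next step of the class computed alike allow for that much. Tried on this step: 10.2 kcal/mol expected, 10.1 kcal/mol found at ωB97M-V/def2-TZVP: off by 0.1 kcal/mol, inside the allowance.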